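The forecaster thought first of a ring closure along a chain of four carbons. The reactant `C[C:4](=[CH:8]/O)/[C:1](N)=[CH:5]/N` carries the chain C8, C4, C1, C5, drawn with two double bonds, and the product `CC1=C(N)C(N)C1O` is a ring of four atoms. The labelled reaction is `C[C:4](=[CH:8]/O)/[C:1](N)=[CH:5]/N>>C[C:4]1=[C:1](N)[CH:5](N)[CH:8]1O`. Between the chain ends the bond C8-C5 forms. C4-C8 drops to a single bond, C1-C5 drops to a single bond, and C1-C4 rises to a double bond. No bond breaks.

Where would the cost of the step come from? The forecaster reasoned that the chain ends would have to twist away from the rest of the chain. It reasoned that the conjugation of the chain would be given up while the new single bond was still incomplete.

What would the groups on the chain do? C8 bears a hydroxy group, C5 an amino group, C1 a second amino group and C4 a methyl group. The forecaster reasoned that the lone pairs on the groups at C8 and C5 would be conjugated with the chain in the open form. It reasoned that this stabilization would be gone once C8 and C5 became saturated ring carbons. The amino group on C1 and the methyl group on C4 were expected to change nothing of weight. The forecaster concluded that the closure should cost energy overall and that the barrier should stand above that of a plain chain without such groups.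

Where along the path would the saddle point lie? The forecaster argued that a step which costs energy should have a transition state close in look to its product. It expected the forming bond to be already rather short there, with the chain ends turned well out of the chain.

Now the geometry from the calculation. According to it, the path runs in one stage, and the saddle point has a single imaginary frequency of 492i cm-1. The reacting atoms there form a ring of four atoms. The calculation gives a C8-C5 distance of 2.20 Å at the transition state, and the closed ring shows a C8-C5 distance of 1.59 Å at the product end of the path.

How far has the new bond come? A word on terms: by bond order is meant the Wiberg bond order in the IAO basis, by charge the IAO charge, at B3LYP-D3(BJ)/def2-SVP. The calculation gives a C8-C5 bond order of 0.47 at the transition state, and C8-C5 has covered 49% of the way to its product bond order. Along the rest of the ring it finds a C4-C8 bond order of 1.29, a C1-C4 bond order of 1.45 and a C1-C5 bond order of 1.24.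

How high is the climb? For the energies, unless something else is named, an energy here is an electronic energy at M06-2X/def2-TZVP on geometries from B3LYP-D3(BJ)/def2-SVP in the gas phase, and a barrier is counted from the minimum at the reactant end of the path. The calculation gives a barrier of 42.3 kcal/mol in electronic energy above the minimum at the reactant end of the path at M06-2X/def2-TZVP//B3LYP-D3(BJ)/def2-SVP in the gas phase. For the closure as a whole it gives a reaction energy of 5.9 kcal/mol in electronic energy between the minima at the two ends of the path at M06-2X/def2-TZVP//B3LYP-D3(BJ)/def2-SVP in the gas phase.

On the barrier: the blind forecast of 41.0 kcal/mol for the barrier in electronic energy above the minimum at the reactant end of the path at M06-2X/def2-TZVP//B3LYP-D3(BJ)/def2-SVP in the gas phase came out 1.3 kcal/mol too low, which counts as a hit.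

On the length of the forming bond: the blind forecast of 2.10 Å for C8-C5 at the transition state came out 0.10 Å too short, which counts as a hit.

On the place of the saddle point along the path: the blind forecast that the transition state would be late does not hold: this is a central transition state.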